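A: The drawing to start from is `COC[C:3](=[O:5])[CH2:2][Si:1](C)(C)C>>COC[C:3]([O:5][Si:1](C)(C)C)=[CH2:2]`. The forecaster thought of the trimethylsilyl group crossing the carbonyl.

B: Read me the drawing first.

A: Si1 carries three methyl groups and sits on C2, a methylene carbon joined to the carbonyl carbon C3. O5 is the carbonyl oxygen, and C3 also carries the methoxymethyl group. Across the step Si1-O5 forms and Si1-C2 breaks. C2-C3 rises to a double bond, and C3-O5 drops to a single bond.

As drawn, from left to right, this step is a 1,3-shift of a silyl group from carbon to oxygen.

B: What would the transition state look like, from the structures alone?

A: The forecaster pictured silicon attached to both ends at once, in a cyclic arrangement. It reasoned that silicon would accept the expanded coordination.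

B: Which end would do the pushing?

A: The forecaster argued that the oxygen would act as the nucleophile. It expected the lone pair on O5 to attack silicon. It expected the electrons of the silicon-carbon bond to be pushed toward C2, where they would build the new double bond.

B: And how high would that climb be?

A: The forecaster reasoned that the expanded coordination at silicon should keep the barrier within reach despite the ring. It judged that a migration of this sort would be thermally accessible but would need heating.

B: What lengths would go with that?

A: The forecaster expected the silicon-carbon bond to be stretched past its normal length yet clearly still bonded. It expected the silicon-oxygen bond to be partly made. It thought both lengths would suit a hypervalent silicon.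

B: And the position of the transition state along the path?

A: The forecaster reasoned that one bond would be about as far broken as the other would be formed. It judged that the pull toward the strong silicon-oxygen bond would be moderate. It concluded that the transition state would be central.

B: Now the calculation. Where do the energies start?

A: Barriers are counted from the minimum at the reactant end of the path; unless something else is named they are given in free energy (harmonic, 1 atm), in the gas phase, at ωB97X-D/def2-SVP//B3LYP-D3(BJ)/def2-SVP. For the whole step the calculation reports a reaction energy of -5.6 kcal/mol in free energy (harmonic, 1 atm) between the minima at the two ends of the path at ωB97X-D/def2-SVP//B3LYP-D3(BJ)/def2-SVP in the gas phase.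

B: And the climb?

A: The calculation gives a barrier of 35.9 kcal/mol in free energy (harmonic, 1 atm) above the minimum at the reactant end of the path at ωB97X-D/def2-SVP//B3LYP-D3(BJ)/def2-SVP in the gas phase. The blind forecast of 30.0 kcal/mol for the barrier in free energy (harmonic, 1 atm) above the minimum at the reactant end of the path at ωB97X-D/def2-SVP//B3LYP-D3(BJ)/def2-SVP in the gas phase was 5.9 kcal/mol too low.

B: Take the bond that is lost.

A: The path opens with Si1-C2 measuring 1.92 Å at the reactant end of the path, and then comes Si1-C2 measuring 2.30 Å at the transition state. The forecast of 2.30 Å for Si1-C2 was exactly right, which counts as a hit.

B: The new bond?

A: The optimised structure has Si1-O5 measuring 2.00 Å. The forecast of 2.00 Å for Si1-O5 was exactly right, which counts as a hit. The path ends on Si1-O5 measuring 1.70 Å at the product end of the path.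

B: What do the atoms carry along the way?

A: The charges are IAO charges and the bond orders are of Wiberg's kind, in the IAO basis, at B3LYP-D3(BJ)/def2-SVP. The path starts with 1.12 e on Si1 at the reactant end of the path and arrives at 1.21 e on Si1 at the transition state. For the oxygen the pair is -0.43 e on O5 at the reactant end of the path and -0.52 e on O5 at the transition state. For the methylene carbon the pair is -0.57 e on C2 at the reactant end of the path and -0.53 e on C2 at the transition state.

B: And the carbon-carbon and carbon-oxygen bonds of the old carbonyl unit?

A: In the calculation we find a C2-C3 bond order of 1.39 and a C3-O5 bond order of 1.36.

B: The two bonds to silicon?

A: Here stand an Si1-O5 bond order of 0.39 and an Si1-C2 bond order of 0.35. Si1-O5 stands at 51% of its change in bond order, and Si1-C2 stands at 56% of its change in bond order. On average the two forming and breaking bonds stand at 53% of their change in bond order. The same structure has a synchronicity of 0.95 at the transition state. Along the path the bonds change in one stage.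

B: Where does that leave the transition state?

A: The blind forecast that the transition state would be central holds: the transition state is central.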